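`[Pd+:1]([c:4]1sc(n(-c2ccc(c([N+]([O-])=O)c2)OC)c1-c1cc(c(OC)c(OC)c1)OC)=O)(<-[P:6](C)(C)c1ccccc1)<-[OH:3][B-:5](O)([c:2]1ccc(F)cc1)O>>[Pd:1]([c:4]1c(n(-c2cc(c(OC)cc2)[N+]([O-])=O)c(s1)=O)-c1cc(c(c(c1)OC)OC)OC)([c:2]1ccc(F)cc1)(<-[OH:3][B:5](O)O)<-[P:6](C)(C)c1ccccc1`

Walking in from the far end of the drawing, a phenyl ring bearing nitro and methoxy groups hangs on the ring nitrogen of a thiazolone, and the neighbouring ring carbon carries a trimethoxyphenyl group. The next ring atom along, C4, lies between that carbon and the ring sulfur, and C4 is the atom bonded to Pd1. Pd1 carries dimethylphenylphosphine through P6. The metal also holds O3, a hydroxyl oxygen of the boronate, and B5 carries O3, further hydroxyl groups and C2 of the para-fluorophenyl ring. The drawing leaves it out, but C2 bridges B5 and Pd1 from the start. As drawn, the step is a transmetalation from a bound boronate. Pd1-C2 forms and C2-B5 breaks. The origin of both geometries and energies is OrbMol v2, a neural network potential.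

Before any numbers, the forecaster read the start as a cationic square-planar palladium centre with C2 already leaning into the site opposite P6, and took much of the approach cost as paid. It pictured a shift around the ring of palladium, O3, B5 and C2, with the aryl ring tilting to keep its pi face on the metal. Electron-rich tetrahedral boron and a strongly electrophilic metal suggested an easy migration, the para-fluoro group only slightly weakening the aryl donor, and the site opposite phosphine was judged to add just a little to the cost, which left a low barrier as its call. At the transition state it pictured the bond from palladium to C2 as almost formed, the bond from C2 to boron as stretched, and boron as beginning to flatten. For the end it saw a neutral cis-diaryl palladium holding boric acid weakly through O3. Loss of charge separation in the gas phase, a strong metal-aryl bond in place of the boron-carbon bond and planar oxygen stabilisation at boron all pointed clearly downhill, it reasoned.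

Now for the computed path. The potential stands in for ωB97M-V/def2-TZVPD. Take the metal side of the transfer first. Pd1-C2 is 2.34 Å in the first minimum, 2.14 Å at the saddle and 2.03 Å in the second minimum. The guess for the forming bond at the transition state, 2.20 Å, ended up 0.06 Å too long. Then the boron side. C2-B5 is 1.65 Å in the first minimum and 1.99 Å in the transition state. For the breaking bond at the transition state the forecast stood at 1.90 Å, 0.09 Å too short. Next, the tilt of the migrating carbon. The angle Pd1-C2-B5 is 85° in the first minimum and 76° in the transition structure. Boron itself comes after that. In the first minimum the sum of the three oxygen-boron-oxygen angles at B5 is 328°, at the transition state 341°, in the second minimum 360°. The oxygen stays on the metal throughout the step. In the first minimum Pd1-O3 is 2.10 Å, at the saddle point 2.14 Å. Last in the geometry, the layout around the metal. Around Pd1, C2 faces P6 and O3 faces C4 at the saddle. At the saddle point the angle C4-Pd1-O3 comes to 171°; it is 175° in the first minimum and 171° in the second minimum.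

Energies come at the end of these notes. Gas-phase electronic energy is meant, measured from the starting form. The step climbs over a barrier of 10.6 kcal/mol. One initial conformer stands behind the barrier. The guess for the barrier, 9.0 kcal/mol, lay 1.6 kcal/mol too low. Counted from the start, the final form is 1.8 kcal/mol lower, which leaves a return barrier of 12.4 kcal/mol. On the end minus the start the forecaster named -20.0 kcal/mol, which is 18.2 kcal/mol too low. The other steps of the cycle were left out.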